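`COC[C:8](=[O:7])[CH2:5][B:2](OC)OC`

B2-O7 has to be made and B2-C5 has to be broken: those are the two bonds to track in `COC[C:8](=[O:7])[CH2:5][B:2](OC)OC>>COC[C:8]([O:7][B:2](OC)OC)=[CH2:5]`. Plain structures for later: the left side is `COCC(=O)CB(OC)OC` and the right side is `C=C(COC)OB(OC)OC`. The step drawn here, read from left to right, is a 1,3-shift of boron from carbon to oxygen in an alpha-boryl ketone.

Reading the left side atom by atom. C8 is the carbonyl carbon, with O7 double-bonded to it. C8 has two other neighbours: C5 and the methylene carbon of a methoxymethyl group. The ether oxygen of that group is two bonds away from C8. C5 is a methylene carbon between C8 and B2, with two hydrogens on it. B2 carries two methoxy groups besides C5, so boron has three neighbours here, one carbon and two oxygens. O7 is bonded to C8 alone.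

Now the right side. B2 still carries both methoxy groups, and its third neighbour is O7, so boron has three oxygens on it and no carbon. O7 has two neighbours, B2 and C8. C5 is a terminal methylene, with its two hydrogens still on it, and it is double-bonded to C8. C8 keeps the methoxymethyl group and is singly bonded to O7. So the product is an alkene whose inner carbon bears the methoxymethyl group and an oxygen, and that oxygen carries the dimethoxyboryl group.

The bookkeeping, bond by bond. B2-O7 forms. B2-C5 breaks. C5-C8 rises to a double bond. C8-O7 drops to a single bond. That makes one bond formed, one broken and two changing order, all among the four atoms B2, C5, C8 and O7. The bonds inside the methoxymethyl group and the two methoxy groups are on none of these lists. No hydrogen moves, and no atom enters or leaves: one molecule on the left, one on the right, same atoms in both. Neither side has a formal charge, and neither drawn molecule has a ring.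

Counted from the minimum at the reactant end of the path, the energies are electronic, at B3LYP-D3(BJ)/def2-SVP in the gas phase; how far a bond has come is measured by the share made of its change in Wiberg bond order from end to end of the path. This step's barrier is 30.4 kcal/mol and its reaction energy -10.7 kcal/mol. At the saddle point B2-O7 measures 1.61 Å (bond order 0.62) and B2-C5 measures 1.86 Å (bond order 0.52). At the saddle point the two forming and breaking bonds have come 51% of their way on the mean; its class, 64 steps computed alike, has a median of 52%, with eight of ten from 49% to 54%: this step lies inside that span. These steps split at their median reaction energy, -14.2 kcal/mol: the more downhill half has its saddle points at a median of 51%, the other half at 52%: within a point of each other: in this class the two halves do not part; this step is of the less downhill half. Its class beside two others computed alike, in the order of their median reaction energies; each gives that median and the median of how far the bonds have come at the saddle points: 156 steps of the kind a 1,3-dipolar cycloaddition of a nitrile imine to an alkyne: -108.0 kcal/mol, 15%; this step's own class, 64 steps: -14.2 kcal/mol, 52%; 163 steps of the kind a loss of dihydrogen from a five-membered ring (a 1,4-elimination across the ring): +9.1 kcal/mol, 47%. Of every 100 steps of this step's class 52 have the bond in B2-O7's place further along at the saddle point, 0 the one in B2-C5's place, and in 48 the two are level or no call can be made; for this step no call can be made. Within 3 points of the median of this step's class: there lie eight of ten or more of its steps, and so much a next step of the class has to allow for.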